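The forecaster could see the drawing of this step, the list of bonds that change, and the level and medium of the calculation, but could see no length, no energy and no charge. The step as drawn is `N[N:7]([CH:9]=O)[CH2:1]N>>N/[N:7]=[CH:1]\N.O=[CH2:9]`. In the reactant, N7 carries an amino group, the formyl carbon C9 and C1, and C1 carries a second amino group and two hydrogens, one of them H1. The C1-H1 bond breaks, the C9-H1 bond forms and N7-C9 breaks, while C1-N7 rises to a double bond. The formyl carbon leaves as formaldehyde with H1 on it, and the rest of the molecule keeps both amino groups. H1, C1, N7 and C9 make up a ring of four atoms at the transition state.

The forecaster reasoned that a hydrogen shift across such a ring would be costly. It thought the hydrogen would have to bridge two carbons separated by a nitrogen, with the ring angles badly compressed. The forecaster argued that the amino groups would soften this cost, because their lone pairs should stabilize the developing carbon-nitrogen double bond. The formyl group should lose its conjugation with N7 as N7-C9 stretched, and that loss should push the cost up somewhat. From these points the forecaster inferred a number for the barrier. The forecaster pictured a roughly symmetric hydrogen transfer. C1-H1 should be stretched past its normal length, and C9-H1 should be somewhat longer still. It concluded that the transition state would lie near the centre of the path.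

Now the calculation, starting with energy. What follows is electronic energy at B3LYP-D3(BJ)/def2-SVP in the gas phase wherever nothing else is named, with each barrier counted from the minimum at the reactant end of the path. Over the whole step the balance is a 24.5 kcal/mol reaction energy in electronic energy between the minima at the two ends of the path at B3LYP-D3(BJ)/def2-SVP in the gas phase. How high is the climb on the way? Two checks on the same geometries come up for reading. One check gives a barrier in electronic energy above the minimum at the reactant end of the path at M06-2X/def2-TZVP//B3LYP-D3(BJ)/def2-SVP in the gas phase that comes to 71.4 kcal/mol. The second check gives a barrier in electronic energy above the minimum at the reactant end of the path at ωB97M-V/def2-TZVP//B3LYP-D3(BJ)/def2-SVP in the gas phase that comes to 70.6 kcal/mol. The reference figure is a barrier in electronic energy above the minimum at the reactant end of the path at B3LYP-D3(BJ)/def2-SVP in the gas phase that comes to 68.5 kcal/mol. The blind forecast of 44.0 kcal/mol for the barrier in electronic energy above the minimum at the reactant end of the path at B3LYP-D3(BJ)/def2-SVP in the gas phase was 24.5 kcal/mol too low.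

Next comes the saddle point itself, which has a single imaginary frequency of 1170i cm-1. That motion can be split up bond by bond. Of the stretching of the three forming and breaking bonds in the imaginary mode, C1-H1 makes up 51%. Of the stretching of the three forming and breaking bonds in the imaginary mode, C9-H1 makes up 48%. Of the stretching of the three forming and breaking bonds in the imaginary mode, N7-C9 makes up 1%.

Now the lengths. For the bond that H1 leaves, the reactant has C1-H1 at 1.10 Å at the reactant end of the path, and the optimised structure has C1-H1 at 1.59 Å at the transition state. The forecast of 1.38 Å for C1-H1 was 0.21 Å too short. For the bond that H1 arrives at, the path ends with C9-H1 at 1.12 Å at the product end of the path, and the saddle point has C9-H1 at 1.37 Å at the transition state. The forecast of 1.42 Å for C9-H1 was 0.05 Å too long, which counts as a hit. Set side by side, C1-H1 at the transition state, 1.59 Å, is longer than C9-H1, 1.37 Å. The forecast that C9-H1 would be the longer of the two does not hold. For the leaving formyl group, the path starts with N7-C9 at 1.36 Å at the reactant end of the path, and the saddle point has N7-C9 at 1.58 Å at the transition state.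

How far each bond has come is a matter of bond orders and charges, and the charges are IAO charges and the bond orders are of Wiberg's kind, in the IAO basis. The travelling hydrogen starts with a charge of 0.13 e on H1 at the reactant end of the path and reaches the saddle point with a charge of -0.02 e on H1 at the transition state. The carbon it leaves starts with a charge of -0.03 e on C1 at the reactant end of the path and reaches the saddle point with a charge of 0.16 e on C1 at the transition state. The computed saddle point has C9-H1 with a bond order of 0.51, C1-H1 with a bond order of 0.31 and N7-C9 with a bond order of 0.77. The fourth bond in the ring stands at C1-N7 with a bond order of 1.07. The bond order of C1-H1 at the transition state, 0.31, is smaller than that of N7-C9, 0.77. Measured against the two ends of the path, C9-H1 has covered 55% of the way to its product bond order at the transition state. C1-H1 has covered 67% of the way to its product bond order. N7-C9 has covered 41% of the way to its product bond order. At the transition state, C1-H1 is further along than N7-C9. Along the path the bonds change in one stage, and along the path C1-H1 and C9-H1 change together. The three forming and breaking bonds have made 54% of their change in bond order on average at the transition state. As for the place of the saddle point on the path, the blind forecast that the transition state would be central holds: the transition state is central.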